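`C[C:7]1=[CH:1][CH:8]=[C:9](C(F)F)[CH2:5][S:6](=O)(=O)[CH2:4]1`

The molecule at the reactant end of the path is built on a seven-membered ring. Its sulfur atom, S6, carries two oxygen atoms and is bonded to two methylene carbons, C4 and C5. C4 is joined to C7, which bears a methyl group. C7 is double-bonded to C1, C1 is joined to C8, and C8 is double-bonded to C9, which bears the difluoromethyl group. C9 is joined to C5. C1 and C8 each carry one hydrogen atom. The two sides of S6 differ: the neighbour of C4 holds the methyl group, and the neighbour of C5 holds the difluoromethyl group.

The step to follow is `C[C:7]1=[CH:1][CH:8]=[C:9](C(F)F)[CH2:5][S:6](=O)(=O)[CH2:4]1>>C[C:7](/[CH:1]=[CH:8]\[C:9](C(F)F)=[CH2:5])=[CH2:4].O=[S:6]=O`. The step drawn here, read from left to right, is a cheletropic loss of sulfur dioxide from a 2,7-dihydrothiepine 1,1-dioxide to a hexa-1,3,5-triene whose middle double bond is cis along the chain.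

Two bonds break, C5-S6 and C4-S6, and S6 leaves with its two oxygen atoms as sulfur dioxide. The six carbon atoms of the ring remain as an open chain, with C4 and C5 as its two methylene ends. In the drawing, C5-C9 rises to a double bond, C7-C4 rises to a double bond and C8-C1 rises to a double bond, while C9-C8 drops to a single bond and C1-C7 drops to a single bond.

Where the bonds to S6 are followed, by bond order is meant the Wiberg bond order in the IAO basis. As a convention, unless something else is named, an energy here is an electronic energy at B3LYP-D3(BJ)/def2-SVP in the gas phase, and a barrier is counted from the minimum at the reactant end of the path. The bonds to look at along the path are C5-S6 and C4-S6. At 2% of the stretch of the path in which the bonds change the electronic energy at B3LYP-D3(BJ)/def2-SVP in the gas phase is 6.2 kcal/mol above the minimum at the reactant end of the path, with C5-S6 at 1.96 Å (bond order 0.65), C4-S6 at 1.84 Å (0.72).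

Where does the transition state lie on the stretch that takes C5-S6 and C4-S6 apart? The transition state lies at 50% of the stretch of the path in which the bonds change. How high is the transition state for the departure of S6? In the calculation the climb comes out as a 20.4 kcal/mol barrier above the minimum at the reactant end of the path, in electronic energy at B3LYP-D3(BJ)/def2-SVP in the gas phase. Beside it stands a 38.1 kcal/mol barrier above the minimum at the reactant end of the path, in electronic energy at ωB97M-V/def2-TZVP//B3LYP-D3(BJ)/def2-SVP in the gas phase.

What do C5-S6 and C4-S6 look like at that saddle point? At 50% of the stretch of the path in which the bonds change the electronic energy at B3LYP-D3(BJ)/def2-SVP in the gas phase is 20.4 kcal/mol above the minimum at the reactant end of the path, with C5-S6 at 2.53 Å (bond order 0.20), C4-S6 at 2.12 Å (0.43). Do C5-S6 and C4-S6 change together or one after the other? Along the path C5-S6 changes before C4-S6. Counted along the stretch, C5-S6 is half changed at 35% of the stretch of the path in which the bonds change, and C4-S6 is half changed at 54% of that stretch. Taken at the saddle point itself, at the transition state, C5-S6 is further along than C4-S6. What share of the change in C5-S6 and C4-S6 has been made by the transition state? The two breaking bonds have made 58% of their change in bond order at the transition state, on average: by that measure (under 40% early, over 60% late) it is central; where it lies on the way, in per cent of the stretch, is another measure. Along the path the bonds change in one stage.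

The eye goes back to S6 and its two bonds, C5-S6 and C4-S6, near the close of the stretch. At 98% of the stretch of the path in which the bonds change the electronic energy at B3LYP-D3(BJ)/def2-SVP in the gas phase is 13.7 kcal/mol above the minimum at the reactant end of the path, with C5-S6 at 2.94 Å (bond order 0.03), C4-S6 at 2.68 Å (0.10). The path goes on beyond the point at 98% of that stretch: the energy there is still 3.2 kcal/mol above the minimum at the product end of the path. The calculation gives a reaction energy of 10.5 kcal/mol between the minima at the two ends of the path, in electronic energy at B3LYP-D3(BJ)/def2-SVP in the gas phase. A basis as small as def2-SVP describes oxidised sulfur poorly. On the same geometries the more reliable ωB97M-V/def2-TZVP gives this step a reaction energy of +21.9 kcal/mol.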